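`Fc1cc(F)cc(-c2cccc([C:1]3=[CH:7][C:8](=[O:9])[C:4](=[O:5])[O:10]3)c2)c1`

Let us start with what is drawn on the board. The ring of the reactant has five members. C1 carries a phenyl ring that bears a difluorophenyl group, and C1 is joined by a double bond to C7, which holds one hydrogen. Next come two neighbouring carbonyl carbons, C8 with O9 and C4 with O5. O10 links C4 back to C1.

Here is the step as we draw it: `Fc1cc(F)cc(-c2cccc([C:1]3=[CH:7][C:8](=[O:9])[C:4](=[O:5])[O:10]3)c2)c1>>Fc1cc(F)cc(-c2cccc([C:1]([CH:7]=[C:8]=[O:9])=[O:10])c2)c1.[C-:4]#[O+:5]`.

As drawn, from left to right, this step is a loss of carbon monoxide from a furan-2,3-dione to an alpha-oxoketene.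

We see two bonds break, O10-C4 and C4-C8, and C4 leaves with O5. O10-C1 rises to a double bond, C8-C7 rises to a double bond, C4-O5 rises to a triple bond, and C7-C1 drops to a single bond.

What would we say from these structures alone? The forecaster reasoned that the C4-C8 bond between two adjacent carbonyl carbons should be weak. The forecaster thought the barrier would be mainly the cost of breaking two bonds ahead of any payback from the new double bonds and the triple bond. It expected conjugation of the aryl ketone and the ketene to ease both the transition state and the product. The forecaster judged that the bonds broken would roughly balance the bonds formed and that the electronic energy would end on the uphill side.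

Now we need a scale for the board. What follows is electronic energy at ωB97M-V/def2-TZVP on geometries from B3LYP-D3(BJ)/def2-SVP in the gas phase wherever nothing else is named, with each barrier counted from the reactant at its lowest located minimum.

For the saddle point, the calculation gives a 28.0 kcal/mol barrier in electronic energy above the reactant at its lowest located minimum at ωB97M-V/def2-TZVP//B3LYP-D3(BJ)/def2-SVP in the gas phase. The blind forecast of 32.0 kcal/mol for the barrier in electronic energy above the reactant at its lowest located minimum at ωB97M-V/def2-TZVP//B3LYP-D3(BJ)/def2-SVP in the gas phase came out 4.0 kcal/mol too high.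

Let us now walk along the kinds of energy. Our next entry is a 25.3 kcal/mol barrier in electronic energy with zero-point energy above the reactant at its lowest located minimum at ωB97M-V/def2-TZVP//B3LYP-D3(BJ)/def2-SVP in the gas phase. Then we write a 26.0 kcal/mol barrier in enthalpy above the reactant at its lowest located minimum at ωB97M-V/def2-TZVP//B3LYP-D3(BJ)/def2-SVP in the gas phase. After that comes a 23.5 kcal/mol barrier in free energy (harmonic, 1 atm) above the reactant at its lowest located minimum at ωB97M-V/def2-TZVP//B3LYP-D3(BJ)/def2-SVP in the gas phase.

The treatment of low modes after Grimme places the entropy of each vibration between that of a harmonic oscillator and that of a free rotor, the softer the vibration the closer to the rotor, while zero-point energy and enthalpy stay harmonic. With that treatment we reach a 24.1 kcal/mol barrier in free energy (low modes after Grimme, 1 atm) above the reactant at its lowest located minimum at ωB97M-V/def2-TZVP//B3LYP-D3(BJ)/def2-SVP in the gas phase.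

For the other standard state we write a 23.5 kcal/mol barrier in free energy (harmonic, 1 M) above the reactant at its lowest located minimum at ωB97M-V/def2-TZVP//B3LYP-D3(BJ)/def2-SVP in the gas phase. Beside it stands a 24.1 kcal/mol barrier in free energy (low modes after Grimme, 1 M) above the reactant at its lowest located minimum at ωB97M-V/def2-TZVP//B3LYP-D3(BJ)/def2-SVP in the gas phase.

Where does the step lead? We find a 12.1 kcal/mol reaction energy in electronic energy between the minima at the two ends of the path at ωB97M-V/def2-TZVP//B3LYP-D3(BJ)/def2-SVP in the gas phase. We also note an 18.9 kcal/mol reaction energy in electronic energy between the minima at the two ends of the path at B3LYP-D3(BJ)/def2-SVP in the gas phase. We finish with a 14.0 kcal/mol reaction energy in electronic energy between the separate, relaxed molecules of the two sides at ωB97M-V/def2-TZVP//B3LYP-D3(BJ)/def2-SVP in the gas phase. The blind forecast of 6.0 kcal/mol for the reaction energy in electronic energy between the separate, relaxed molecules of the two sides at ωB97M-V/def2-TZVP//B3LYP-D3(BJ)/def2-SVP in the gas phase came out 8.0 kcal/mol too low.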